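Both partners are ketenes with one halogen on the far carbon. In `O=[C:1]=[CH:3]Cl`, chlorine and hydrogen sit on C3, next to the carbonyl carbon C1; in `O=[C:2]=[CH:4]Br`, bromine and hydrogen sit on C4, next to the carbonyl carbon C2. The product `O=[C:1]1[C@@H:3](Cl)[C:2](=O)[C@H:4]1Br` is a four-membered ring running C1, C3, C2, C4, with the carbonyl groups on C1 and C2 and the halogens on C3 and C4. Reading the bonds off the drawing: C3-C2 forms, C1-C4 forms, C3-C1 drops to a single bond, C4-C2 drops to a single bond. The step drawn here, read from left to right, is a [2+2] cycloaddition of two ketenes to a cyclobutane-1,3-dione.

The saddle point and the minima on both sides were optimised at B3LYP-D3(BJ)/def2-SVP, and every other level here is a single point on those geometries. Open for me: how high is the saddle point above the two ketenes, and how far does that number differ from level to level? And how much energy does the step release at each level?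

Convention for these notes: unless something else is named, an energy here is an electronic energy at B3LYP-D3(BJ)/def2-SVP in the gas phase, and a barrier is counted from the separated molecules.

Shifts first, barriers after. Staying with the basis set of the geometry's own level, in electronic energy in the gas phase, the change from B3LYP-D3(BJ)/def2-SVP to PBE0-D3(BJ)/def2-SVP//B3LYP-D3(BJ)/def2-SVP lowers the barrier, counted from the separated molecules, by 2.1 kcal/mol. Three levels remain, all on the other basis set, and I take them one name at a time. For the first of the three, in electronic energy in the gas phase, the change from B3LYP-D3(BJ)/def2-SVP to M06-2X/def2-TZVP//B3LYP-D3(BJ)/def2-SVP raises the barrier, counted from the separated molecules, by 4.9 kcal/mol. For the second, in electronic energy in the gas phase, the change from B3LYP-D3(BJ)/def2-SVP to ωB97M-V/def2-TZVP//B3LYP-D3(BJ)/def2-SVP raises the barrier, counted from the separated molecules, by 4.9 kcal/mol. For the third, in electronic energy in the gas phase, the change from B3LYP-D3(BJ)/def2-SVP to ωB97X-D/def2-TZVP//B3LYP-D3(BJ)/def2-SVP raises the barrier, counted from the separated molecules, by 6.8 kcal/mol.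

Now the barriers, in that order of levels, opening with the geometry's own. The computed step has a 12.1 kcal/mol barrier in electronic energy above the separated molecules at B3LYP-D3(BJ)/def2-SVP in the gas phase. Next comes a 10.0 kcal/mol barrier in electronic energy above the separated molecules at PBE0-D3(BJ)/def2-SVP//B3LYP-D3(BJ)/def2-SVP in the gas phase. After that comes a 17.0 kcal/mol barrier in electronic energy above the separated molecules at M06-2X/def2-TZVP//B3LYP-D3(BJ)/def2-SVP in the gas phase. Then comes a 17.0 kcal/mol barrier in electronic energy above the separated molecules at ωB97M-V/def2-TZVP//B3LYP-D3(BJ)/def2-SVP in the gas phase. The sequence closes with a 19.0 kcal/mol barrier in electronic energy above the separated molecules at ωB97X-D/def2-TZVP//B3LYP-D3(BJ)/def2-SVP in the gas phase.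

The two ends of the step are still open, the separated ketenes on one side and the four-membered ring on the other. The geometry's own level yields a reaction energy of -32.5 kcal/mol in electronic energy between the separate, relaxed molecules of the two sides at B3LYP-D3(BJ)/def2-SVP in the gas phase. Next comes a reaction energy of -39.7 kcal/mol in electronic energy between the separate, relaxed molecules of the two sides at PBE0-D3(BJ)/def2-SVP//B3LYP-D3(BJ)/def2-SVP in the gas phase. After that comes a reaction energy of -29.0 kcal/mol in electronic energy between the separate, relaxed molecules of the two sides at M06-2X/def2-TZVP//B3LYP-D3(BJ)/def2-SVP in the gas phase. Then comes a reaction energy of -32.1 kcal/mol in electronic energy between the separate, relaxed molecules of the two sides at ωB97M-V/def2-TZVP//B3LYP-D3(BJ)/def2-SVP in the gas phase. The sequence closes with a reaction energy of -31.0 kcal/mol in electronic energy between the separate, relaxed molecules of the two sides at ωB97X-D/def2-TZVP//B3LYP-D3(BJ)/def2-SVP in the gas phase.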